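What sits on the reacting atoms in `C=C(C)CN1C(=O)[C@](CC(=O)c2ccccn2)([OH:4])c2ccccc21.CC(C)[C:9](=O)[n+:8]1ccc(N2CCCC2)cc1.CC(C)C(=O)[O-:6]>>C=C(C)CN1C(=O)[C@](CC(=O)c2ccccn2)([O:4][C:9](=O)C(C)C)c2ccccc21.CC(C)C(=O)[OH:6].c1c[n:8]ccc1N1CCCC1`? O4 is the hydroxyl oxygen of the substrate, and H4 is the hydrogen on it. The carbon bearing O4 stands in a ring beside an amide carbonyl, and a methylene group joins it to a pyridyl ketone. C9 is the carbonyl carbon of the isobutyryl pyrrolidinopyridinium. It bears an isopropyl group and is bonded to N8, the ring nitrogen with the formal positive charge. The same ring carries a pyrrolidine group. O6 is an oxygen of the isobutyrate, which has the formal negative charge.

Which bonds have to change? O4-C9 forms and O4-H4 breaks. H4-O6 forms and C9-N8 breaks. The step is an acyl transfer from an acyl pyridinium ion to an alcohol, with a carboxylate taking the proton.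

What should the structures lead one to expect? The forecaster pictured the reactants as an ion pair and reasoned that the step would have to give up part of that contact, which should raise the barrier. Against that, the forecaster argued that the carboxylate would be a very strong base in the gas phase and that the acylpyridinium would be a potent electrophile. The forecaster judged that the pyrrolidine ring should stabilise the cation and moderate its reactivity. The substituted carbon bearing O4 and the branched isobutyryl group should both make the attack on C9 harder. The forecaster expected these effects to leave the barrier above that of a simple primary alcohol. It also expected C9-N8 to be clearly stretched at the transition state, because the departure of the neutral pyridine should be under way and incomplete. The forecaster reasoned that the strongly basic carboxylate would pull H4 away from O4, so that O4-H4 should lengthen.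

How long are the changing bonds at the saddle point? The computed structure has lengths of 2.06 Å for O4-C9 and 1.06 Å for H4-O6 and 1.52 Å for C9-N8 and 1.43 Å for O4-H4 at the transition state. Beside them stand a C9-N8 distance of 1.46 Å at the path's start and an O4-H4 distance of 1.01 Å at the reactant end. For the new bonds, the counterparts are an O4-C9 distance of 1.36 Å at the product end of the path and an H4-O6 distance of 0.99 Å at the product end. The blind forecast of 1.90 Å for C9-N8 in the transition state lay 0.38 Å too long. The forecast of 1.25 Å for O4-H4 was 0.18 Å too short.

What do the bonds look like in terms of electrons shared? The Wiberg bond orders are those of GFN2-xTB. The bonds that form carry an O4-C9 bond order of 0.29 at the saddle point and an H4-O6 bond order of 0.64. The bonds that break carry a C9-N8 bond order of 0.83 and an O4-H4 bond order of 0.18.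

How high is the barrier? Barriers count from the path's first minimum, as gas-phase electronic energy; in that minimum the molecules form a single complex. A neural network potential named OrbMol v2 supplied both energies and geometries. The potential approximates ωB97M-V/def2-TZVPD. A small network trained on similar steps at the potential's target DFT level corrected the electronic energies. The computation shows a 7.3 kcal/mol barrier. The blind guess of 14.0 kcal/mol for the barrier came out 6.7 kcal/mol too high. The start is one located arrangement of the partners, in one conformer, which need not be the lowest.

What is the energy of the whole step? Computed for this step is a -17.0 kcal/mol reaction energy, between the minima at either end, with the products still together as one complex. Zero-point energy is missing from the electronic energies, while a hydrogen moves in this step. A hydrogen bond that is not drawn joins the former H4 to a ring nitrogen (five bonds from O4) at the end. The path ends with the pyridine off the carbon, and a shallow adduct in between cannot be ruled out at the reference level.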